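What sits on the reacting atoms as drawn? The reaction is `CC(C)(c1cc(F)cc(F)c1)[CH:1]=[O+:9][BH3-:6]>>CC(C)(c1cc(F)cc(F)c1)[CH2:1][O:9][BH2:6]`. On the left, C1 carries one hydrogen of its own and a quaternary carbon, and that carbon bears two methyl groups and a phenyl ring with a fluorine atom at each meta position. C1 is doubly bonded to O9, and O9 is singly bonded to B6. B6 carries three hydrogens, and H6 is the one that moves.

Where do the formal charges stand? O9 is drawn with a positive charge and B6 with a negative charge, so the reactant as a whole is neutral. The right side of the arrow shows neither charge.

The step drawn here, read from left to right, is a hydride shift from boron to carbon in the Lewis adduct of a borane and a carbonyl compound.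

How are the two reacting atoms linked in the reactant? H6 and C1 stand three bonds apart, through B6 and O9. The carbon next to C1 holds no hydrogen, and its two methyl groups and its ring are drawn the same on both sides of the arrow.

Which bonds change? H6-C1 forms and B6-H6 breaks. C1-O9 drops to a single bond. O9 and B6 are joined by a single line on both sides of the arrow, and the two unnamed hydrogens on B6 stay on that atom.

What is new in the product? The new bond is H6-C1, and C1 now bears two hydrogens. O9 bears C1 and B6, each by a single bond, and B6 bears O9 and two hydrogens.

Counted from the reactant at its lowest located minimum; in this class one molecule passes through the saddle point; all at B3LYP-D3(BJ)/def2-SVP in the gas phase, the geometries and harmonic frequencies too.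

The energy that vibrations keep at absolute zero, the zero-point energy, differs between starting point and saddle point: that difference is added.

17.1 kcal/mol in electronic energy, 15.9 kcal/mol with zero-point energy: a correction of -1.2 kcal/mol.

177 reactions counted for the class: a median correction of -0.9 kcal/mol, four in five between -1.2 kcal/mol and -0.7 kcal/mol.

Among these reactions a correction of -0.9 kcal/mol brought the electronic barrier to the one with zero-point energy, within a margin of 0.3 kcal/mol, in at least four cases in five.

Here: 17.1 kcal/mol less 0.9 kcal/mol leaves 16.2 kcal/mol, against 15.9 kcal/mol computed: 0.3 kcal/mol apart, inside the margin.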